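Which bonds change in the step `CC(=O)OC[N+:3](=[CH2:6])[CH-:2]/[CH:4]=[CH:8]\[CH3:7]>>CC(=O)OC[N:3]([CH3:6])/[CH:2]=[CH:4]\[CH:8]=[CH2:7]`, and what stands on each side of it? The bond H7-C6 has to be made and the bond H7-C7 has to be broken. As drawn, from left to right, this step is a [1,6] shift of hydrogen from a methyl group, cis to the dipole on the far carbon of the vinyl group, to the methylene end of a vinyl azomethine ylide, giving an N-methyl-1-aminodiene. The reactant is a neutral molecule with separated formal charges: N3 carries the positive charge and its neighbour C2 the negative one. N3 is double-bonded to the methylene carbon C6 and singly bonded to C2 and to an acetoxymethyl group, whose methylene carbon bears the oxygen of an acetate ester. C2 has one hydrogen and is joined to C4. C4 and C8 share the drawn double bond, with C2 and C7 cis across it. C7 is the methyl carbon that holds H7 and two further hydrogens. The product has no formal charges. In it, C6 is a methyl carbon on N3, with H7 as one of its three hydrogens, and N3 has three single bonds. C7 is a terminal methylene carbon. N3-C6 drops to a single bond, and C8-C4 drops to a single bond. C4-C2 rises to a double bond, and C7-C8 rises to a double bond. The diene runs from C2 through C4 and C8 to C7, with N3 on its C2 end, and N3 and C8 stand cis across C4-C2. By reaction energy is meant the difference between the reactant and the product, each at its lowest located minimum; all energies are electronic energies in the gas phase; both levels are run on one set of geometries, from B3LYP-D3(BJ)/def2-SVP. From B3LYP-D3(BJ)/def2-SVP to ωB97M-V/def2-TZVP this step's reaction energy goes from -27.4 kcal/mol to -31.2 kcal/mol, a shift of -3.8 kcal/mol. For this class (127 counted steps), shifts run from -5.7 kcal/mol to -3.3 kcal/mol in eight cases of ten, with a median of -4.5 kcal/mol; not among those counted, this step lies inside that span. Given a further step of the class, take 4.5 kcal/mol off its reaction energy at B3LYP-D3(BJ)/def2-SVP to estimate the one at ωB97M-V/def2-TZVP, allowing 1.2 kcal/mol, that span's farthest reach from its median; that margin is on the change of level alone. This step by the rule: -27.4 kcal/mol less 4.5 kcal/mol comes to -31.9 kcal/mol; the value computed at ωB97M-V/def2-TZVP is -31.2 kcal/mol; the difference, 0.7 kcal/mol, is inside the margin; without the median shift the two values lie 3.8 kcal/mol apart.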